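A forecaster looking at this step could see the drawn structures and which bonds change, and could see no computed number. The step as drawn is `C1C(c2c(C=C)c(/[NH+:3]=[C:2](/c3ccc(cc3)F)C)c(n(C)n2)=O)CCCC1.c1[cH:8][c:1]([nH:5]c1)C.c1cc(OP([O-])(=O)Oc2ccccc2)ccc1>>[C:1]1(C)=[NH+:5]C=C[C@H:8]1[C@:2]([NH:3]c1c(c(C2CCCCC2)nn(C)c1=O)C=C)(C)c1ccc(cc1)F.c1ccc(cc1)OP(Oc1ccccc1)([O-])=O`. What happens here is an addition of an indole or pyrrole to an iminium ion, with a phosphate beside both. In the reactants N3 is doubly bonded to C2 and bears the formal positive charge, and C2 carries a methyl group and a fluorophenyl group. In the pyrrole, C8 is a ring carbon bonded to C1, and C1 carries the methyl group and is bonded to N5. In the product C2-C8 is a new bond, N3-C2 and C8-C1 are single bonds, C1-N5 is a double bond, and N5 bears the positive charge. The diphenyl phosphate stands unchanged on both sides.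

The forecaster reasoned that several features should raise the barrier. It expected C2 to be hindered and to be stabilised by donation from the aryl group. It expected the new bond to create a quaternary center, and that center should add to the barrier. The forecaster expected the ring position beta to nitrogen to be less nucleophilic than the free alpha position. It expected the methyl group on C1 to help stabilise the developing cation. The forecaster thought that a tight ion pair in the gas phase would damp the electrophilicity of the iminium. It reasoned that charge would have to move from the iminium toward the pyrrole, which would make the step uphill. Against this, the forecaster reasoned that the electron-poor ring on N3 should make the iminium more electrophilic. It assumed that an organised three-component assembly would lose little translational entropy. The forecaster concluded that an endergonic step should have a fairly late transition state. It expected the forming bond to remain clearly longer than a normal single bond. From these points the forecaster inferred one value for the barrier and one for C2-C8 in the transition structure.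

A neural network potential named OrbMol v2 supplied both energies and geometries. Numbers mean gas-phase free energy (low modes after Grimme, 1 atm and 298 K), counted from the minimum at the start of the path; at the start of the path the molecules form a single complex. The step has a 24.7 kcal/mol barrier; the blind forecast of 19.0 kcal/mol for the barrier proved 5.7 kcal/mol too low. For the step as drawn, the calculation also finds a reaction energy that comes to 19.1 kcal/mol from the first minimum to the last, with the products still together as an ion pair. The barrier is counted from one conformer and arrangement of the partners, and a lower one may exist.

Geometry comes next. The Wiberg bond orders are those of GFN2-xTB. The saddle point shows a C2-C8 bond order of 0.38 in the transition state, with an N3-C2 bond order of 1.30. Within the pyrrole ring the computed structure has a C8-C1 bond order of 1.22, beside a C1-N5 bond order of 1.43. The new bond comes to C2-C8 measuring 1.60 Å in the path's last minimum. The saddle-point geometry has C2-C8 measuring 2.09 Å at the saddle point; the forecast of 2.05 Å for C2-C8 proved 0.04 Å too short. The potential imitates ωB97M-V in def2-TZVPD. A shift fitted to DFT on similar steps raised the energy of the saddle point by four tenths of a kcal/mol. Not drawn is a hydrogen bond at all three points, from a hydrogen on nitrogen of the substrate to a phosphoryl oxygen of the diphenyl phosphate. A hydrogen bond that is not drawn joins a hydrogen on nitrogen of the 2-methylpyrrole to a phosphoryl oxygen of the diphenyl phosphate at all three points.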